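The forecaster could see the drawn structures, the bonds that change, the level of theory and the medium; it could see no computed energy, length or bond order. The reactant `C[CH2:5][CH:9](C=O)[CH2:6][CH3:1]` is an aldehyde whose carbon C9 carries the formyl group and two ethyl arms. In one arm C9 is bonded to C5, which bears H5 and a methyl group. In the other arm C9 is bonded to C6, and C6 is bonded to C1, which bears H1. The products are the enal `C/[CH:5]=[CH:9]/C=O`, ethylene `[CH2:1]=[CH2:6]` and molecular hydrogen `[H][H]`. Reading one side against the other, C9-C6 breaks, C5-H5 breaks and C1-H1 breaks, while H5-H1 forms. C5-C9 rises to a double bond in the enal, and C6-C1 rises to a double bond in ethylene. The reacting atoms H1, C1, C6, C9, C5 and H5 close a ring of six atoms at the transition state.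

From these structures the forecaster reasoned that the hydrogen leaving one carbon is received by another hydrogen. It reasoned that the new bond is strong but short, so that both bonds from carbon to hydrogen should have to stretch before any stabilisation is gained. The forecaster thought that the formyl group next to C9 would help through conjugation with the developing double bond. The forecaster judged that the exchange of bonds would cost energy overall, and it judged that bringing two hydrogens from opposite ends of a chain into contact would be demanding. A high barrier was therefore expected. The forecaster argued that a step costing energy should have a late transition state, since the new bond was expected to form only near the end. C9-C6 was accordingly expected to be stretched already, and H5-H1 was expected to stand close to its final length.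

The geometry comes first in the calculation. The optimised reactant has C9-C6 measuring 1.53 Å at the reactant end of the path, and the saddle point has C9-C6 measuring 2.49 Å at the transition state. For this carbon-carbon distance, the forecast of 2.20 Å for C9-C6 is 0.29 Å shorter than the calculated value. The two hydrogens are the next question: the saddle point shows H5-H1 measuring 0.91 Å, and the path ends with H5-H1 measuring 0.76 Å at the product end of the path. The blind forecast of 0.95 Å for H5-H1 at the transition state is 0.04 Å longer than the calculated value and counts as a hit. The two bonds from carbon to hydrogen stand with C5-H5 measuring 1.53 Å and C1-H1 measuring 1.54 Å.

How far has each bond come in electronic terms? Here the charges are IAO charges and the bond orders are of Wiberg's kind, in the IAO basis, at B3LYP-D3(BJ)/def2-SVP. By that count C9-C6 has made 74% of its change in bond order at the transition state, and H5-H1 has made 55% of its change in bond order. For the remaining pair, at the transition state, C1-H1 and C5-H5 are about equally far along. Over the set, on average the four forming and breaking bonds stand at 65% of their change in bond order at the transition state. As to the place of the saddle point on the path, the blind forecast that the transition state would be late holds: the transition state is late.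

The energy remains, and barriers are counted from the minimum at the reactant end of the path; unless something else is named they are given in electronic energy, in the gas phase, at ωB97M-V/def2-TZVP//B3LYP-D3(BJ)/def2-SVP. The products lie at a 56.9 kcal/mol reaction energy in electronic energy between the minima at the two ends of the path at ωB97M-V/def2-TZVP//B3LYP-D3(BJ)/def2-SVP in the gas phase. The climb to the saddle point comes out as a 94.2 kcal/mol barrier in electronic energy above the minimum at the reactant end of the path at ωB97M-V/def2-TZVP//B3LYP-D3(BJ)/def2-SVP in the gas phase. Against that height, the blind forecast of 74.0 kcal/mol for the barrier in electronic energy above the minimum at the reactant end of the path at ωB97M-V/def2-TZVP//B3LYP-D3(BJ)/def2-SVP in the gas phase lies 20.2 kcal/mol under the calculated value.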